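`c1cc([C:4]([C:8]2=[C:1]([CH3:7])CCCC2)=[O:9])co1`

The bonds to be made and broken are H7-O9, which forms, and H7-C7, which breaks, in the reaction `c1cc([C:4]([C:8]2=[C:1]([CH3:7])CCCC2)=[O:9])co1>>c1cc(/[C:4](=[C:8]2\CCCC[C:1]2=[CH2:7])[OH:9])co1`. The step drawn here, read from left to right, is a [1,5] sigmatropic shift of hydrogen from a methyl group, cis to the carbonyl group, to the oxygen of an enone or enal, giving a dienol. The reactant `[CH3:7][C:1]1=[C:8]([C:4](=[O:9])c2ccoc2)CCCC1` is a ketone: the carbonyl carbon C4 is double-bonded to O9 and single-bonded to a furan ring and to the ring carbon C8. C8 is joined by a double bond to C1, and these two atoms belong to a six-membered carbocycle whose other four members are methylene groups. C1 bears the methyl carbon C7, and H7 is one of the three hydrogens on C7. The product `[CH2:7]=[C:1]1CCCC/[C:8]1=[C:4](/[OH:9])c1ccoc1` is a dienol in which O9 and H7 make up a hydroxyl group on C4, and C4 still carries the furan ring. C8-C4 rises to a double bond and C7-C1 rises to a double bond, which gives C1 an exocyclic methylene end bearing two hydrogens. C1-C8 drops to a single bond, and C4-O9 drops to a single bond. The class here is one where one molecule passes through the saddle point; the barriers stand above the reactant at its lowest located minimum, and B3LYP-D3(BJ)/def2-SVP, gas phase, supplied energies, geometries and harmonic frequencies. At absolute zero the vibrations still hold energy, the zero-point energy; its change up to the saddle point corrects the electronic barrier. This step's barrier is 29.3 kcal/mol in electronic energy and 26.7 kcal/mol with zero-point energy: a correction of -2.6 kcal/mol. 225 of this class's steps give a median correction of -2.6 kcal/mol; their middle four fifths span -2.8 kcal/mol to -2.5 kcal/mol; the step told here lies inside that range. With 2.6 kcal/mol taken off, the electronic barrier met the barrier with zero-point energy within 0.2 kcal/mol in at least four of five counted steps; the same serves for a further step of the class. Here: 26.7 kcal/mol with the median correction, 26.7 kcal/mol by the calculation: 0.0 kcal/mol apart, inside the margin.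

How often such an estimate holds was counted on some computed cases of the class; for further cases it may hold less often.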